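Bonds to make in `[CH:7]#[N+:8][CH2-:1].COC[CH:5]=[CH2:6]>>COC[C@H:5]1[CH:7]=[N:8][CH2:1][CH2:6]1`: C7-C5 and C1-C6, two new carbon-carbon bonds, with none drawn as breaking.

As drawn, from left to right, this step is a 1,3-dipolar cycloaddition of a nitrile ylide to an alkene.

The ylide is a chain of three heavy atoms: C7, a carbon with one hydrogen, is triple-bonded to N8, which carries the formal plus charge, and N8 is joined to C1, a methylene carbon with the formal minus charge. The alkene is allyl methyl ether: C6 is its terminal methylene carbon, and C5 carries one hydrogen and the methoxymethyl group. C5-C6 drops to a single bond. C7 and N8 end up double-bonded, and both formal charges are gone. The product is a neutral five-membered cyclic imine, its ring made of C5, C7, N8, C1 and C6. In it C5 is a stereocentre, drawn with one defined configuration.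

One level serves throughout, B3LYP-D3(BJ)/def2-SVP, and the energies are electronic; as its zero a barrier has the separated molecules; the structures are the gas-phase ones throughout, and a solvent model is laid on them in single-point calculations. From the gas phase to a conductor-like polarizable continuum model of toluene this step's barrier goes from 4.3 kcal/mol to 5.4 kcal/mol, and the shift is +1.1 kcal/mol. Looking at all 166 counted steps of this class, this change of medium moves the barrier by +1.0 kcal/mol in the median; +0.5 kcal/mol to +1.5 kcal/mol covers eight of ten steps; this step, itself counted, lies within that span. When a further step of the class is taken up, the barrier in the conductor-like model of toluene is estimated as the one in the gas phase plus 1.0 kcal/mol, plus or minus 0.5 kcal/mol, the span's greatest distance from the median; such a margin leaves the continuum model's own error aside. On the present step 4.3 kcal/mol plus 1.0 kcal/mol comes out at 5.3 kcal/mol, and the calculation in the conductor-like model of toluene has 5.4 kcal/mol, a distance of 0.1 kcal/mol, inside the margin; the barrier in the gas phase, left as it is, lies 1.1 kcal/mol from the value computed in the conductor-like model of toluene.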